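In `[CH3:1][CH3:4].CC=[C:6]=[NH:2]>>[CH2:1]=[CH2:4].C/C=[CH:6]\[NH2:2]`, ethane offers two reacting methyl carbons, C1 and C4, each bearing three hydrogens, while the ketenimine offers a terminal nitrogen, N2, bearing one hydrogen, and a central carbon, C6, which bears no hydrogen and stands next to a carbon that carries one hydrogen and a methyl group. In this step a carbon-hydrogen bond forms, a hydrogen-nitrogen bond forms, two carbon-hydrogen bonds break, a carbon-carbon single bond becomes a double bond and a carbon-nitrogen double bond becomes a single bond; the steps of its class, steps that start from two molecules, taken from a public data set and computed anew, all share this pattern of bonds between the same elements. Of a structure only the changing bonds, and which of them have an atom in common, decide on membership; 9 non-hydrogen atoms is the largest member's size. On the ethane side, C1-H1 breaks and C4-H4 breaks, with one hydrogen lost from each carbon. On the ketenimine side, N2-H1 forms at the nitrogen and C6-H4 forms at the central carbon. C4-C1 rises to a double bond, and N2-C6 drops to a single bond. At the saddle point the reacting atoms form a ring of six atoms, in the sequence C1, H1, N2, C6, H4, C4. New in the products are ethene, whose C1 and C4 each bear two hydrogens, and an enamine, whose C6 bears the former H4 and whose N2 bears the former H1 as part of an amino group. Both barriers count from the separated molecules, at B3LYP-D3(BJ)/def2-SVP in the gas phase, with geometries and harmonic frequencies of that level; in this class two molecules meet at the saddle point. The energy that vibrations keep at absolute zero, the zero-point energy, differs between starting point and saddle point: that difference is added to the electronic barrier. This step's barrier: 44.6 kcal/mol in electronic energy, 41.9 kcal/mol with zero-point energy; the correction is -2.7 kcal/mol. -3.1 kcal/mol is the median correction over 43 of the class's steps, and -3.8 kcal/mol to -2.5 kcal/mol holds four in five of them; the step told here lies inside that range. The rule to carry over: electronic barrier less 3.1 kcal/mol gives the barrier with zero-point energy, within 0.7 kcal/mol for at least four in five counted steps. Applied here the rule yields 41.5 kcal/mol, the calculation 41.9 kcal/mol; that leaves 0.4 kcal/mol, which is inside the margin. On the same geometries the more reliable ωB97M-V/def2-TZVP gives this step an electronic barrier of 53.4 kcal/mol.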